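In `C[SiH2:8][C:3](C1CCC1)=[O:6]`, the carbonyl carbon C3 carries two groups beside its oxygen O6: a cyclobutyl group and the silicon atom Si8, which in turn bears a methyl group and two hydrogens. The silicon is thus bonded directly to the carbonyl carbon, and O6 has no bond to it. On the right of the arrow stands `C[SiH2:8][O:6][C:3]C1CCC1`, where Si8 is bonded to O6 and C3 keeps only O6 and the cyclobutyl group. Between the two structures, Si8-O6 forms and Si8-C3 breaks, and C3-O6 drops to a single bond. The methyl group stays on Si8 and the cyclobutyl group stays on C3 in both structures. As drawn, from left to right, this step is a 1,2-shift of silicon from carbon to oxygen in an acylsilane.

How high is the saddle point that links these two structures, and how much of that number belongs to the level at which the energy is taken? What follows concerns this one saddle point and leaves open which level is right. The saddle point and the minima on both sides were optimised at B3LYP-D3(BJ)/def2-SVP in the gas phase; B3LYP-D3(BJ)/def2-TZVP and ωB97M-V/def2-TZVP enter as single points on those geometries. Energies are given in electronic energy at B3LYP-D3(BJ)/def2-SVP in the gas phase and a barrier is counted from the reactant at its lowest located minimum, unless something else is named.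

The first of the two other levels keeps the functional and changes the basis set, and there in electronic energy in the gas phase, the change from B3LYP-D3(BJ)/def2-SVP to B3LYP-D3(BJ)/def2-TZVP//B3LYP-D3(BJ)/def2-SVP lowers the barrier, counted from the reactant at its lowest located minimum, by 3.6 kcal/mol. The second changes the functional and the basis set, and there in electronic energy in the gas phase, the change from B3LYP-D3(BJ)/def2-SVP to ωB97M-V/def2-TZVP//B3LYP-D3(BJ)/def2-SVP lowers the barrier, counted from the reactant at its lowest located minimum, by 7.2 kcal/mol.

What, then, are the barriers themselves? The level of the geometry yields a barrier of 37.5 kcal/mol in electronic energy above the reactant at its lowest located minimum at B3LYP-D3(BJ)/def2-SVP in the gas phase. With the same functional and the other basis set, the calculation gives a barrier of 33.9 kcal/mol in electronic energy above the reactant at its lowest located minimum at B3LYP-D3(BJ)/def2-TZVP//B3LYP-D3(BJ)/def2-SVP in the gas phase. The remaining level returns a barrier of 30.3 kcal/mol in electronic energy above the reactant at its lowest located minimum at ωB97M-V/def2-TZVP//B3LYP-D3(BJ)/def2-SVP in the gas phase.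

A second question stays open once the saddle point is dealt with: what separates the two minima themselves, level by level, in the same order? The level of the geometry yields a reaction energy that comes to 34.3 kcal/mol in electronic energy between the reactant and the product, each at its lowest located minimum at B3LYP-D3(BJ)/def2-SVP in the gas phase. The same functional with the other basis set gives a reaction energy that comes to 30.4 kcal/mol in electronic energy between the reactant and the product, each at its lowest located minimum at B3LYP-D3(BJ)/def2-TZVP//B3LYP-D3(BJ)/def2-SVP in the gas phase. The remaining level returns a reaction energy that comes to 27.6 kcal/mol in electronic energy between the reactant and the product, each at its lowest located minimum at ωB97M-V/def2-TZVP//B3LYP-D3(BJ)/def2-SVP in the gas phase.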